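`C[c:8]1c(=O)o[cH:9][cH:1][cH:2]1.FC(F)(F)[C:5]#[CH:4]>>C[C@@:8]12C(=O)O[C@@H:9]([CH:1]=[CH:2]1)[CH:4]=[C:5]2C(F)(F)F`

`C[c:8]1c(=O)o[cH:9][cH:1][cH:2]1.OC[C:5]#[CH:4]>>C[C@:8]12C(=O)O[C@H:9]([CH:1]=[CH:2]1)[CH:4]=[C:5]2CO`

The two reactions shown share their class: either one, taken from left to right as drawn, is a Diels-Alder reaction of a 2-pyrone with an alkyne.

The trifluoromethyl member and the hydroxymethyl member differ in one group, the one on C5: a trifluoromethyl group in the one and a hydroxymethyl group in the other. On the left-hand side of each reaction stand two molecules, the methyl-bearing pyrone and a terminal alkyne whose carbons are C4, which carries hydrogen, and C5, which carries the group. On the right-hand side stands one molecule, a bridged bicycle. Two bonds form in both reactions: C8-C5 and C9-C4. C8 is the ring carbon with the methyl group; C9 is the ring carbon that bears hydrogen and bonds to the ring oxygen. No bond breaks. In the drawing, C8-C2 and C1-C9 of the pyrone drop to single bonds, C2-C1 rises to a double bond, and the C5-C4 triple bond of the alkyne stands as a double bond on the right-hand side. C8 and C9 are joined by three bridges: C2 and C1, C5 and C4, and the ester link. The changed group sits directly on C5, an atom whose bonds change: on the left on an alkyne carbon, on the right on a ring carbon bonded to C8 and doubly to C4.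

One definition serves both members: right-hand side less left-hand side, taken between the separate, relaxed molecules of the two sides; lower means more negative or less positive, and a lower member is named only where the two differ by more than 1.0 kcal/mol; what is compared throughout is the reaction energy at B3LYP-D3(BJ)/def2-SVP in the gas phase; neither kind of energy has structures of its own: structures and harmonic frequencies are those of B3LYP-D3(BJ)/def2-SVP; the conditions behind a free energy are an ideal gas at 1 atm for each molecule, and 298.15 K; both reactions join two molecules into one; the entropy lost with the free motion of two molecules enters only the free energy, with a plus sign.

Taken in electronic energy, the reaction energy is -42.2 kcal/mol in the trifluoromethyl member's case and -37.7 kcal/mol in the hydroxymethyl member's: a difference of 4.5 kcal/mol, and the trifluoromethyl member lies lower.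

In free energy the trifluoromethyl member shows a reaction energy of -24.2 kcal/mol, the hydroxymethyl member one of -19.0 kcal/mol: the trifluoromethyl member is lower in reaction energy by 5.2 kcal/mol.

Subtracting the trifluoromethyl member's reaction energy from the hydroxymethyl member's gives the energy of a formal exchange: the hydroxymethyl member's reaction forwards, the trifluoromethyl member's backwards.

The trifluoromethyl member's reaction energy shifts by +18.0 kcal/mol between electronic energy and free energy; the hydroxymethyl member's shifts by +18.7 kcal/mol; with its sign, the difference is +4.5 kcal/mol before and +5.2 kcal/mol after the change, 0.7 kcal/mol apart.

In this class, where 533 pairs of 315 reactions are counted, 0.6 kcal/mol is the median size of a difference's change, 17.9 kcal/mol that of a reaction energy's shift; in eight pairs out of ten the change is 1.9 kcal/mol or less; 414 pairs can be ranked in electronic energy, and in free energy the ranking is unchanged in 359, reversed in 2 and lost, as too close, in 53; that count includes this pair.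

For one more pair from the class, carry the difference in electronic energy over unchanged; eight times out of ten the difference in free energy lies within 1.9 kcal/mol of that; of the 414 ranked pairs the ranking survives in 359; for a single reaction energy the median shift is 17.9 kcal/mol, two times the difference's 0.6 kcal/mol or more; the counts compare one setting with the other and give no verdict on the harmonic treatment.

The rule, applied to this pair, misses by 0.7 kcal/mol, within the 1.9 kcal/mol allowed; in electronic energy as in free energy, the lower reaction energy belongs to the trifluoromethyl member.

How often such an estimate holds was counted on some computed cases of the class; for further cases it may hold less often.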